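`C1CC1[N+:1](=[CH2:8])[O-:5].COCC[C:2]#[CH:7]`

Five atoms, C8, N1, O5, C2 and C7, make up the ring in which the bonds change in `C1CC1[N+:1](=[CH2:8])[O-:5].COCC[C:2]#[CH:7]>>COCC[C:2]1=[CH:7][CH2:8][N:1](C2CC2)[O:5]1`. As drawn, from left to right, this step is a 1,3-dipolar cycloaddition of a nitrone to an alkyne. On the left stand two molecules. In the first, N1 carries a cyclopropyl group and a formal positive charge; it is joined to the methylene carbon C8 by a double bond and to O5, which carries a formal negative charge, by a single bond. In the second, C2 and C7 are joined by a triple bond; C7 is the terminal carbon and bears a hydrogen, and C2 bears a chain that ends in a methoxy group. On the right the five atoms are closed into one ring, with the cyclopropyl group on N1 and the chain on C2. Two bonds form, C8-C7 and O5-C2, and each joins an atom of the first molecule to an atom of the second. C8-N1 drops to a single bond. C7-C2, drawn triple on the left, is drawn double on the right. The drawing of the ring carries no formal charges on N1 and O5.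

For the bonds named here, the bond orders are of Wiberg's kind, in the IAO basis. Unless something else is named, an energy here is an electronic energy at B3LYP-D3(BJ)/def2-SVP in the gas phase and a barrier is counted from the complex of the two partners. For the ring of C8, N1, O5, C2 and C7, the path has a single stage.

The atoms to look at on the path are C8 and C7, and with them O5 and C2: at 24% of the stretch of the path in which the bonds change, the electronic energy at B3LYP-D3(BJ)/def2-SVP in the gas phase is 11.7 kcal/mol above the complex of the two partners, with C8-C7 at 2.30 Å (bond order 0.21), O5-C2 at 2.33 Å (0.15). Where does the transition state lie for the ring of C8, N1, O5, C2 and C7? The transition state comes at 37% of the stretch of the path in which the bonds change. How do the forming bonds C8-C7 and O5-C2 place it on the scale from early to late? Early or late is judged here by the bond orders: on average the two forming bonds have come 32% of their way at the transition state (early under 40%, late over 60%), which makes it early; the place on the way, in per cent of the stretch, is a second measure. What barrier stands in the way of the atoms C8, C7, O5 and C2? The calculation gives a 13.8 kcal/mol barrier at B3LYP-D3(BJ)/def2-SVP in the gas phase, in electronic energy, above the complex of the two partners. Right beside it stands a 17.6 kcal/mol barrier at ωB97M-V/def2-TZVP//B3LYP-D3(BJ)/def2-SVP in the gas phase, in electronic energy, above the complex of the two partners.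

Look again at C8-C7 and O5-C2: at 51% of the stretch of the path in which the bonds change, the electronic energy at B3LYP-D3(BJ)/def2-SVP in the gas phase is 10.3 kcal/mol above the complex of the two partners, with C8-C7 at 1.92 Å (bond order 0.62), O5-C2 at 2.08 Å (0.43). The point at 51% of that stretch is not the path's end: its energy stands 53.1 kcal/mol above the minimum at the product end of the path. The calculation finds a reaction energy of -42.8 kcal/mol at B3LYP-D3(BJ)/def2-SVP in the gas phase, in electronic energy, between the minima at the two ends of the path.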